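What can be read from the drawing alone, `CC/[C:8](C)=[S+:9]/[O-:1].c1coc([C:4]#[CH:6])n1>>CC[C@:8]1(C)[S:9][O:1][C:4](c2ncco2)=[CH:6]1`? The forecaster thought of a dipole closing onto a triple bond, with carbon and oxygen as the two ends of that dipole. The step drawn here, read from left to right, is a 1,3-dipolar cycloaddition of a sulfine (a thiocarbonyl oxide) to an alkyne. Partner A is `CC/[C:8](C)=[S+:9]/[O-:1]`, which bears O1, C8 and S9, and partner B is `[CH:6]#[C:4]c1ncco1`, which bears C4 and C6. Two bonds must form, C8-C6 and O1-C4, and they close a ring of five atoms: C8, S9, O1, C4 and C6. C4 bears the oxazole ring, C6 bears a hydrogen, and C8 bears a methyl and an ethyl group.

What has to be known first is how each end of the dipole meets the alkyne. The forecaster reasoned that C8 was the more nucleophilic end. It reasoned that oxygen was the more electronegative and less polarizable end. The oxazole ring should conjugate with C4, and that should give C6 the larger coefficient of the empty orbital. C6 would then be the natural partner for C8. The forecaster expected C8-C6 to be the shorter forming bond at the transition state. The full substitution at C8 should push that distance out. The oxygen-carbon bond was expected to form slowly in any case.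

Where on the path should the saddle point lie? Both forming bonds should stay beyond covalent length there. The alkyne should be only partly bent. The forecaster concluded that the transition state would be central.

And what should the climb cost? The linear triple bond would have to bend, and the substituted C8 would add to the cost. The forecaster argued that a high-energy dipole and a strong new carbon-carbon bond would pull the other way. It assumed that the binding in the complex would have to be given back.

Each of these needs a number. The calculation locates a saddle point with a single imaginary frequency of 426i cm-1. The carbon-carbon contact comes out with C8-C6 at 2.03 Å at the transition state. The forecast of 2.20 Å for C8-C6 is 0.17 Å longer than the calculated value. The contact at oxygen stands with O1-C4 at 2.55 Å. The forecast of 2.35 Å for O1-C4 is 0.20 Å shorter than the calculated value.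

The next thing to ask about is bonding. Charges are IAO charges and bond orders are Wiberg bond orders in the IAO basis, at B3LYP-D3(BJ)/def2-SVP. The same structure carries a C8-C6 bond order of 0.44 at the transition state and an O1-C4 bond order of 0.17. How far has each contact come? C8-C6 has made 43% of its change in bond order, and O1-C4 has made 16% of its change in bond order. On average the two forming bonds stand at 30% of their change in bond order. The blind forecast that the transition state would be central does not hold: this is an early transition state. What moves in the mode that crosses the saddle point? Of the stretching of the two forming bonds in the imaginary mode, C8-C6 makes up 89%. And the frontier orbitals of the two partners? The gap from the HOMO of partner A to the LUMO of partner B at B3LYP-D3(BJ)/def2-SVP, 5.0 eV, and the gap from the HOMO of partner B to the LUMO of partner A at B3LYP-D3(BJ)/def2-SVP, 5.1 eV, are about the same.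

That leaves the energies, and a convention has to be fixed before any of them means anything. Barriers are counted from the complex of the two partners; unless something else is named they are given in electronic energy, in the gas phase, at ωB97M-V/def2-TZVP//B3LYP-D3(BJ)/def2-SVP. Which way does the step run overall? It comes with a reaction energy of -45.7 kcal/mol in electronic energy between the minima at the two ends of the path at ωB97M-V/def2-TZVP//B3LYP-D3(BJ)/def2-SVP in the gas phase. What has to be paid to reshape the partners? The electronic distortion energy of partner A at B3LYP-D3(BJ)/def2-SVP in the gas phase, 16.3 kcal/mol, is larger than that of partner B, 8.5 kcal/mol. Against that cost stands an electronic interaction energy of -12.6 kcal/mol between the two distorted partners at the transition state at B3LYP-D3(BJ)/def2-SVP in the gas phase. The 16.3 kcal/mol of electronic energy to distort partner A, the 8.5 kcal/mol of electronic energy to distort partner B and the electronic interaction energy of -12.6 kcal/mol between them add up to the barrier of 12.2 kcal/mol in electronic energy above the separated molecules at B3LYP-D3(BJ)/def2-SVP in the gas phase. The figure the question asked for is a barrier in electronic energy above the complex of the two partners at ωB97M-V/def2-TZVP//B3LYP-D3(BJ)/def2-SVP in the gas phase that comes to 28.8 kcal/mol. The blind forecast of 21.0 kcal/mol for the barrier in electronic energy above the complex of the two partners at ωB97M-V/def2-TZVP//B3LYP-D3(BJ)/def2-SVP in the gas phase lies 7.8 kcal/mol under the calculated value.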